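`O=[c:2]1[o:5][c:6](-c2ccccc2)[n:9][n:1]1-c1cccc(Cl)c1`

A: Look at the ring as drawn. N1 carries a chlorophenyl group, C6 carries a phenyl group, and C2 carries a carbonyl oxygen. The ring has five members.

B: How are those atoms linked?

A: C2 is bonded to O5 and N1, C6 is bonded to O5 and N9, and N9 is bonded to N1. The step as drawn is `O=[c:2]1[o:5][c:6](-c2ccccc2)[n:9][n:1]1-c1cccc(Cl)c1>>O=[C:2]=[O:5].Clc1cccc([N-:1][N+:9]#[C:6]c2ccccc2)c1`.

As drawn, from left to right, this step is a loss of carbon dioxide from a 1,3,4-oxadiazol-2(3H)-one to a nitrile imine.

B: Which bonds go?

A: C6-O5 breaks and N1-C2 breaks. C2 and O5 leave with the carbonyl oxygen as carbon dioxide, and N1, N9 and C6 stay joined with an aryl group at each end.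

B: What would one expect from the structures alone?

A: The forecaster reasoned that N1-C2 was an amide-type bond and more reluctant to stretch. It expected C6-O5 to stretch first, and it thought that the phenyl on C6 and the lone pair on N9 would stabilise the positive character developing at C6.

B: One event or two?

A: The forecaster expected one motion through one transition state with no intermediate.

B: And its position on the path?

A: The forecaster judged the step clearly endothermic in electronic energy, so the transition state should lie late.

B: The height?

A: The forecaster reasoned that the step had to pay for a high-energy dipole and for the lost stabilisation of the ring, and that carbon dioxide would be the gain. It guessed the barrier from that balance.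

B: Now to the calculation.

A: What follows is electronic energy at B3LYP-D3(BJ)/def2-SVP in the gas phase wherever nothing else is named, with each barrier counted from the minimum at the reactant end of the path. The charges are IAO charges and the bond orders are of Wiberg's kind, in the IAO basis.

B: What do C6-O5 and N1-C2 look like near the start of the stretch?

A: 3% into the stretch of the path in which the bonds change, the electronic energy at B3LYP-D3(BJ)/def2-SVP in the gas phase stands at 13.2 kcal/mol above the minimum at the reactant end of the path; C6-O5 is 1.51 Å long (bond order 0.94), N1-C2 is 1.41 Å long (1.06).

B: Where does the transition state lie?

A: The transition state comes at 54% of the stretch of the path in which the bonds change. The blind forecast that the transition state would be late holds: judged by how far the bond changes have come, the transition state is late.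

B: How high is it?

A: In the calculation, the climb to that point comes to a barrier of 53.2 kcal/mol in electronic energy above the minimum at the reactant end of the path at B3LYP-D3(BJ)/def2-SVP in the gas phase. Beside it stands a barrier of 59.9 kcal/mol in electronic energy above the minimum at the reactant end of the path at ωB97M-V/def2-TZVP//B3LYP-D3(BJ)/def2-SVP in the gas phase. For the barrier, the blind forecast of 37.0 kcal/mol for the barrier in electronic energy above the minimum at the reactant end of the path at B3LYP-D3(BJ)/def2-SVP in the gas phase lies 16.2 kcal/mol under the calculated value.

B: Do C6-O5 and N1-C2 change together or one after the other?

A: C6-O5 is further along than N1-C2 at the transition state. C6-O5 is half changed at 30% of the stretch of the path in which the bonds change, and N1-C2 is half changed at 51% of that stretch. The blind forecast that C6-O5 would change before N1-C2 along the path holds: along the path N1-C2 lags behind C6-O5. Regarding the shape of the path, the forecast that the path would run in one stage holds: the path runs in one stage.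

B: What remains of C6-O5 and N1-C2 at the last point of the stretch?

A: 99% into the stretch of the path in which the bonds change, the electronic energy at B3LYP-D3(BJ)/def2-SVP in the gas phase stands at 43.8 kcal/mol above the minimum at the reactant end of the path; C6-O5 is 2.71 Å long (bond order 0.01), N1-C2 is 2.26 Å long (0.12). The point at 99% of that stretch is not the path's end: its energy stands 7.8 kcal/mol above the minimum at the product end of the path. The calculation finds a reaction energy in electronic energy between the minima at the two ends of the path at B3LYP-D3(BJ)/def2-SVP in the gas phase that comes to 36.0 kcal/mol.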